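What could the forecaster see? I start there. It had the two drawn molecules, the product, the bonds that change, the method and the medium. It had no energy, no length, no bond order. I put myself in the same seat and read the structures.

Partner A is `C[CH:9](C)/[N:1]=[CH:5]\O`, which bears N1, C5, H9 and C9, and partner B is `[CH2:4]=[O:6]`, which bears C4 and O6. The whole step is `C[CH:9](C)/[N:1]=[CH:5]\O.[O:6]=[CH2:4]>>C[C:9](C)=[N:1][CH:5](O)[CH2:4][OH:6]`. I trace the atoms. H9 sits on C9, and C9 also carries two methyl groups and N1. N1 is doubly bonded to C5, and C5 carries a hydroxyl group. On the other molecule, C4 is doubly bonded to O6. In the product, C5 is bonded to C4 and the former H9 is on O6. C5-C4 forms. O6-H9 forms. C9-H9 breaks. C5-N1 drops to a single bond. C9-N1 rises to a double bond. C4-O6 drops to a single bond. I count the reacting atoms round the loop: C9, H9, O6, C4, C5, N1. That is a ring of six atoms.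

Now the forecaster's line of thought. The forecaster pictured an ene-type addition through one cyclic array. It reasoned that the methyl groups and the neighbouring nitrogen should ease the departure of H9. It thought, probably mistakenly, that the hydroxyl group would make C5 a readier partner for C4; that π donor favours N1, not C5, as the nucleophilic end. The forecaster judged that the other molecule should be an open and willing enophile. It expected the bonds made to outweigh the bond lost, and it expected that to take something off the climb. The forecaster argued that thermal ene additions should still cost much, since the ring would have to be assembled from two separate molecules. It concluded that the barrier should lie toward the bottom of the range it thought usual for such additions. For the geometry, the forecaster assumed that the hydrogen would sit about midway between C9 and O6. It guessed a stretched bond on the carbon side and a slightly tighter contact on the oxygen side. The forecaster thought that the carbon-carbon contact would still be long at that point. Weighing the two, it expected a central transition state.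

I move on to the calculation. Geometry is my opening question. What does H9 look like at the saddle point? I take the carbon side. The optimised path starts with C9-H9 measuring 1.11 Å at the reactant end of the path and reaches C9-H9 measuring 1.36 Å at the transition state. On this length, the forecast of 1.36 Å for C9-H9 was exactly right, which counts as a hit. Next the oxygen side. The saddle point has O6-H9 measuring 1.22 Å, against O6-H9 measuring 0.97 Å at the product end of the path. The blind forecast of 1.26 Å for O6-H9 at the transition state was 0.04 Å too long, which counts as a hit. The carbon-carbon contact completes the ring. I find C5-C4 measuring 2.13 Å, and the path ends with C5-C4 measuring 1.54 Å at the product end of the path.

Lengths alone do not tell me how far each bond has come. I need bond orders, and a convention for them: charges are IAO charges and bond orders are Wiberg bond orders in the IAO basis, at B3LYP-D3(BJ)/def2-SVP. Bond by bond, then. C5-C4 has covered 40% of the way to its product bond order at the transition state. O6-H9 has covered 52% of the way to its product bond order. C9-H9 has covered 57% of the way to its product bond order. I also want one figure for all three, and on average the three forming and breaking bonds stand at 50% of their change in bond order. The computed structure also shows a synchronicity of 0.91 at the transition state. As for the shape of the path, the path runs in one stage. Where does that put the saddle point? The blind forecast that the transition state would be central holds: the transition state is central.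

A quick look at the electrons. Partner A has given up 0.18 e of charge at the transition state. The orbital energies give a direction too, because the gap from the HOMO of partner A to the LUMO of partner B at B3LYP-D3(BJ)/def2-SVP, 5.6 eV, is smaller than the gap from the HOMO of partner B to the LUMO of partner A at B3LYP-D3(BJ)/def2-SVP, 7.9 eV.

The height remains. I fix the convention before I name it: unless something else is named, an energy here is an electronic energy at M06-2X/def2-TZVP on geometries from B3LYP-D3(BJ)/def2-SVP in the gas phase, and a barrier is counted from the separated molecules. The climb comes out as a 35.9 kcal/mol barrier in electronic energy above the separated molecules at M06-2X/def2-TZVP//B3LYP-D3(BJ)/def2-SVP in the gas phase. Concerning the height, the blind forecast of 32.0 kcal/mol for the barrier in electronic energy above the separated molecules at M06-2X/def2-TZVP//B3LYP-D3(BJ)/def2-SVP in the gas phase was 3.9 kcal/mol too low.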